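A: Start from the drawing: `C[C@@H](C1CC1)[CH:6]=[O+:7][BH3-:8]>>C[C@@H](C1CC1)[CH2:6][O:7][BH2:8]`. The forecaster thought at once of a hydride tethered on the oxygen, one that the boron would pass to C6.

B: What class of step is this?

A: The step drawn here, read from left to right, is a hydride shift from boron to carbon in the Lewis adduct of a borane and a carbonyl compound.

B: What can be read off the structures alone?

A: B8-H8 breaks, H8-C6 forms, and C6-O7 drops to a single bond. O7 carries the positive formal charge in the reactant and B8 the negative one. C6 bears a hydrogen and a carbon that holds a methyl group and a cyclopropyl ring.

B: What did the forecaster make of those groups?

A: The forecaster reasoned that neither group would conjugate with the carbonyl. It reasoned that C6 would stay strongly electrophilic once the oxygen was bound to boron.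

B: And the height of the climb?

A: The forecaster argued that a strong new carbon-hydrogen bond and the relief of the charge on oxygen would keep the barrier low. It expected some cost from a bent boron-hydrogen-carbon arrangement.

B: What shape of saddle point came out of that reasoning?

A: The forecaster pictured a central transition state. It expected B8-H8 to be moderately stretched and H8-C6 to be still long.

B: Now the calculation. Is there a true saddle point, and does anything interrupt the path?

A: The optimised structure has a single imaginary frequency of 247i cm-1. The path runs in one stage.

B: What moves in that motion?

A: H8-C6 makes up 99% of the stretching of the two forming and breaking bonds in the imaginary mode.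

B: Where does the incoming hydrogen stand?

A: The computed path ends with H8-C6 measuring 1.10 Å at the product end of the path, and the saddle point has H8-C6 measuring 2.09 Å at the transition state. The forecast of 1.42 Å for H8-C6 was 0.67 Å too short.

B: And the bond to boron?

A: The computed geometry starts from B8-H8 measuring 1.22 Å at the reactant end of the path and reaches B8-H8 measuring 1.24 Å at the transition state. The forecast of 1.40 Å for B8-H8 was 0.16 Å too long.

B: How do the electrons stand on those atoms?

A: Charges are IAO charges and bond orders are Wiberg bond orders in the IAO basis, at B3LYP-D3(BJ)/def2-SVP. The boron appears as B8 with a charge of -0.25 e at the reactant end of the path and B8 with a charge of -0.20 e at the transition state. The migrating hydrogen appears as H8 with a charge of -0.02 e at the reactant end of the path and H8 with a charge of -0.03 e at the transition state.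

B: How far have the bonds come at the saddle point?

A: The calculation has a bond order of 0.06 for H8-C6 and a bond order of 0.88 for B8-H8. The two bonds at O7 show a bond order of 1.52 for C6-O7 and a bond order of 0.55 for B8-O7. H8-C6 stands at 4% of its change in bond order, and B8-H8 stands at 9% of its change in bond order. The two forming and breaking bonds have made 7% of their change in bond order on average, with a synchronicity of 0.60 at the transition state. The blind forecast that the transition state would be central does not hold: the saddle point is early.

B: That leaves the energies. What is the convention?

A: Barriers are counted from the reactant at its lowest located minimum; unless something else is named they are given in electronic energy, in the gas phase, at ωB97M-V/def2-TZVP//B3LYP-D3(BJ)/def2-SVP. Across the step the calculation has a -37.6 kcal/mol reaction energy in electronic energy between the separate, relaxed molecules of the two sides at ωB97M-V/def2-TZVP//B3LYP-D3(BJ)/def2-SVP in the gas phase.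

B: And how high is the climb?

A: The step has a barrier in electronic energy above the reactant at its lowest located minimum at ωB97M-V/def2-TZVP//B3LYP-D3(BJ)/def2-SVP in the gas phase that comes to 14.6 kcal/mol. The blind forecast of 12.0 kcal/mol for the barrier in electronic energy above the reactant at its lowest located minimum at ωB97M-V/def2-TZVP//B3LYP-D3(BJ)/def2-SVP in the gas phase was 2.6 kcal/mol too low.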